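`O=C(C(F)(F)F)/[CH:4]=[S+:3]/[O-:9].c1cncc(C[C:1]#[CH:5])c1`

I begin with the ring in which the bonds change: at the saddle point the reacting atoms C4, S3, O9, C1 and C5 form a ring of five atoms. Now the step as drawn: `O=C(C(F)(F)F)/[CH:4]=[S+:3]/[O-:9].c1cncc(C[C:1]#[CH:5])c1>>O=C(C(F)(F)F)[C@H:4]1[S:3][O:9][C:1](Cc2cccnc2)=[CH:5]1`.

I read the left side. C4 is double-bonded to S3. S3 carries a formal plus charge, O9 a formal minus. C4 also bears a hydrogen and a carbonyl group, and that carbonyl carries the trifluoromethyl group. In the partner, C5 is the terminal alkyne carbon with its hydrogen. C1 carries a methylene group linked to a pyridine ring.

Now the right side. Two bonds form: C4-C5 and O9-C1. C4-S3 drops to a single bond. C5-C1 is triple on the left and double on the right. The shape at the saddle point is s-cis: the oxygen of the carbonyl group on C4 stands on the same side of its bond to C4 as the double bond C4-S3.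

The step drawn here, read from left to right, is a 1,3-dipolar cycloaddition of a sulfine (a thiocarbonyl oxide) to an alkyne. This sulfine has two forms, and this step starts from the one with the larger group on carbon across from the oxygen; its barrier and reaction energy count from that form alone.

I fix the structures. The saddle point and the minima on both sides were optimised at B3LYP-D3(BJ)/def2-SVP. Every other level here is a single point on them. Two questions are open. How high is the barrier at each level? How far does each single point stand from the geometry's own level?

The setting, unless another is named: electronic energy, B3LYP-D3(BJ)/def2-SVP, the gas phase, with a barrier measured from the separated molecules. I start at the geometry's own level, where the calculation finds a barrier of 8.6 kcal/mol at B3LYP-D3(BJ)/def2-SVP in the gas phase, in electronic energy, above the separated molecules. The next single point changes the basis set and returns a barrier of 17.3 kcal/mol at B3LYP-D3(BJ)/def2-TZVP//B3LYP-D3(BJ)/def2-SVP in the gas phase, in electronic energy, above the separated molecules. Keeping that basis set and swapping the functional, I get a barrier of 16.7 kcal/mol at PBE0-D3(BJ)/def2-TZVP//B3LYP-D3(BJ)/def2-SVP in the gas phase, in electronic energy, above the separated molecules.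

Now the reaction energies, in the same order. For the geometry's own level I write down a reaction energy of -67.2 kcal/mol at B3LYP-D3(BJ)/def2-SVP in the gas phase, in electronic energy, between the separate, relaxed molecules of the two sides. For the first single point I write down a reaction energy of -48.7 kcal/mol at B3LYP-D3(BJ)/def2-TZVP//B3LYP-D3(BJ)/def2-SVP in the gas phase, in electronic energy, between the separate, relaxed molecules of the two sides. For the second I write down a reaction energy of -57.5 kcal/mol at PBE0-D3(BJ)/def2-TZVP//B3LYP-D3(BJ)/def2-SVP in the gas phase, in electronic energy, between the separate, relaxed molecules of the two sides.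

Back to the barrier, and to the distance of each single point from the geometry's own level. I take the first single point: from B3LYP-D3(BJ)/def2-SVP to B3LYP-D3(BJ)/def2-TZVP//B3LYP-D3(BJ)/def2-SVP the barrier, counted from the separated molecules, rises by 8.7 kcal/mol; both barriers are in electronic energy in the gas phase. I take the second: from B3LYP-D3(BJ)/def2-SVP to PBE0-D3(BJ)/def2-TZVP//B3LYP-D3(BJ)/def2-SVP the barrier, counted from the separated molecules, rises by 8.1 kcal/mol; both barriers are in electronic energy in the gas phase.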